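Bonds to track in `C/[N:3]=[N+:1](\C)[N-:5]C(=O)CC#N.C[C:9]#[CH:2]>>C[N:3]1[N:1](C)[N:5](C(=O)CC#N)[CH:2]=[C:9]1C`: N3-C9 forms, N5-C2 forms, N3-N1 drops to a single bond, C9-C2 drops to a double bond. N1-N5 is drawn as a single bond on both sides. Nothing is drawn as breaking outright, and no hydrogen moves.

Now the left-hand partner, atom by atom. N1 is the middle nitrogen: it carries a methyl group and the formal plus charge. N3 carries a methyl group too and is double-bonded to N1. N5 carries the formal minus charge and an acyl group, and past the carbonyl come a methylene and the cyano group. The three nitrogens make a chain, N3, N1, N5, and its two ends are the atoms that take on new partners.

The other partner is the alkyne. C2 is the terminal carbon with its hydrogen; C9 is the inner carbon with the methyl group.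

Which end meets which? The drawn product settles that: N3 is joined to C9, the methyl-bearing carbon, and N5 is joined to C2, the carbon with the hydrogen. Each of the atoms in N3-C9 carries a methyl group, while N5-C2 links the acyl-bearing nitrogen to the hydrogen-bearing carbon.

Reading the product ring: it has five atoms, N3, N1, N5, C2 and C9, three nitrogens from one partner and two carbons from the other. The one double bond left in it lies between C2 and C9. As drawn, the product has no formal charges. All the substituents stay where they were, and the acyl chain stands outside the ring.

At the saddle point, the reacting atoms form a ring of five atoms, and both new bonds belong to this one step. How high is the barrier to it?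

Energies are electronic, at B3LYP-D3(BJ)/def2-SVP; the barrier is counted from the complex of the two partners; each number in a solvent rests on single points at the gas-phase geometries and is set against the gas phase; 0.5 kcal/mol or less counts as about the same. The calculation gives this step a barrier of 13.8 kcal/mol in the gas phase. With the conductor-like model, acetonitrile raises the barrier by 2.4 kcal/mol; toluene raises it by 1.3 kcal/mol. With SMD, acetonitrile raises the barrier by 2.5 kcal/mol; toluene raises it by 0.8 kcal/mol. Which of the two continuum models is used, the conductor-like one or SMD, moves the barrier by no more than 0.5 kcal/mol for either solvent. The cyano group keeps its triple bond from start to end of the step. The charges are IAO charges. The labelled atoms are the chain nitrogens N1, N3 and N5 and the alkyne carbons C2 and C9, and at them N3-C9 forms, N5-C2 forms, N3-N1 drops to a single bond and C9-C2 drops to a double bond, with N1-N5 drawn single on both sides. Signs aside, the labelled atoms bear 0.27 e less charge at the transition state than at the reactant end of the path. Take 100 steps computed alike whose labelled atoms bear over 0.10 e less charge, signs aside, at the transition state: acetonitrile in the conductor-like model lowers the barrier in 30 of them, leaves it about the same in 35 and raises it in 35; this step is among the 35 with the higher barrier; in SMD acetonitrile raises this step's barrier.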